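Here is the step as drawn, with the reacting atoms labelled: `C[C:3](C)=[CH:8][CH2:6][O:7][S@@:4](=O)c1ccccc1Cl>>C[C:3](C)([CH:8]=[CH2:6])[S:4](=O)(c1ccccc1Cl)=[O:7]`. As drawn, from left to right, this step is a [2,3] rearrangement of an allyl sulfinate to an allyl sulfone.

At one end of the reacting chain, C3 carries two methyl groups and a double bond to C8, so it bears no hydrogen. C8 carries one hydrogen and is bonded to C6, a methylene group attached to O7. O7 is the single-bonded oxygen of the sulfinate and links C6 to S4. S4 carries a second oxygen, drawn double, and a benzene ring with a chlorine on the carbon next to the point of attachment; the drawing also gives S4 a defined configuration. C3, C8, C6, O7 and S4 are five atoms in a row, and the two ends of that row, C3 and S4, are the pair that become bonded.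

C3-S4 forms, a new bond between carbon and sulfur, and C6-O7 breaks, which detaches the methylene group from oxygen. C8-C6 rises to a double bond, C3-C8 drops to a single bond, and O7-S4 rises to a double bond. At the transition state these five atoms form a ring. In the product, C3 bears S4 beside its two methyl groups, C6 is the terminal methylene of a vinyl group, and S4 bears two double-bonded oxygens and has lost its defined configuration.

The geometries come from B3LYP-D3(BJ)/def2-SVP; the barriers, electronic energies in the gas phase, count from the reactant at its lowest located minimum. At B3LYP/def2-SVP this step's barrier is 34.7 kcal/mol, at B3LYP-D3(BJ)/def2-SVP 30.4 kcal/mol: a move by -4.3 kcal/mol. In its class 98 steps are computed alike, median move -1.2 kcal/mol; eight of ten moves range from -2.2 kcal/mol to +0.3 kcal/mol: this step lies under the lower end of that span. The allowance is larger than the size of the class's median move, -1.2 kcal/mol, and carries more weight; for a next step computed alike, put the B3LYP-D3(BJ)/def2-SVP barrier at the B3LYP/def2-SVP barrier plus the class's median, allowance 1.5 kcal/mol: in eight of ten cases or more a counted step stayed within the allowance. With nothing added this step's barriers at B3LYP/def2-SVP and at B3LYP-D3(BJ)/def2-SVP lie 4.3 kcal/mol apart; once the median is added the distance is 3.1 kcal/mol (the sum: 33.5 kcal/mol): outside the allowance. This step is not among the 98 steps counted.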